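Look at the ring of five reacting atoms at the saddle point of this reaction, `C[S@@:8](=[O:4])[S:5][CH:2](C1OCCO1)C1OCCO1>>C[S:8][OH:4].C1COC([C:2](C2OCCO2)=[S:5])O1`: H2, C2, S5, S8 and O4. The step drawn here, read from left to right, is a syn elimination of a thiosulfinate over five centres, giving a thiocarbonyl compound and a sulfenic acid. What is the reactant, `C[S@@:8](=[O:4])[S:5][CH:2](C1OCCO1)C1OCCO1`? You have two sulfur atoms joined to each other. S8 carries a methyl group and O4, drawn with a double bond, and the structure marks S8 as a stereocentre. S5 has two neighbours, S8 on one side and C2 on the other. And C2? It bears H2 and two identical substituents. Each substituent is a saturated ring of five atoms, two oxygens and three carbons, attached to C2 through the carbon between its two oxygens. Every species in the reaction is drawn neutral, with no formal charge.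

Which bonds change? Two bonds break and one forms: H2-C2 breaks, S5-S8 breaks, and H2-O4 forms. What comes out? Two separate molecules. In the sulfenic acid `C[S:8][OH:4]`, S8-O4 drops to a single bond, O4 now bears the former H2, and S8 carries no stereo mark. In the thiocarbonyl compound `[S:5]=[C:2](C1OCCO1)C1OCCO1`, C2-S5 rises to a double bond, C2 now bears no hydrogen, and S5 has C2 as its one neighbour.

In the steps of this class one molecule passes through the saddle point; either barrier is a height above the reactant at its lowest located minimum; energies, harmonic frequencies and geometries are from B3LYP-D3(BJ)/def2-SVP, the gas ideal, 1 atm, 298.15 K. A free energy of activation holds more than the electronic barrier: the changes in zero-point energy and thermal enthalpy, and the entropy change times minus the temperature. For this step the calculation gives 16.5 kcal/mol in electronic energy and 13.2 kcal/mol in free energy: its correction is -3.3 kcal/mol. Four in five corrections among 96 counted steps of this class fall between -4.1 kcal/mol and -2.8 kcal/mol; the median is -3.2 kcal/mol; the step told here lies inside that range. Once 3.2 kcal/mol was taken off, the electronic barrier came within the margin, 0.9 kcal/mol, of the barrier in free energy in at least four of five counted steps; estimate a further step likewise. For this step the median correction gives 13.3 kcal/mol, the computed barrier 13.2 kcal/mol: a gap of 0.1 kcal/mol, inside the margin. Oxidised sulfur needs a larger basis than def2-SVP. This step's electronic barrier is better taken from ωB97M-V/def2-TZVP, which on the same geometries gives 27.1 kcal/mol.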